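The task is to follow the step `C/[C:7]([N:9]=[N+:3]=[N-:2])=[N:1]\c1ccc(-c2cccc(Cl)c2)cc1>>C[c:7]1[n:9][n:3][n:2][n:1]1-c1ccc(-c2cccc(Cl)c2)cc1` along its path and to state how high its barrier stands, where its transition state lies and in how many stages its bonds change.

On the left, C7 carries a methyl group, a double bond to N1 and a single bond to N9. N1 carries a phenyl ring, and that ring bears, para to N1, a second phenyl ring with a chlorine atom meta to the link between the two rings. N9 begins an azide chain of three nitrogen atoms: it is bonded to C7 and to N3, and N3 is bonded to N2, the terminal atom of the chain. N2 has no bond to N1 on the left. On the right, the methyl group stands on C7 and the aryl group stands on N1, as they did on the left. The drawn product has a five-membered ring of four nitrogen atoms and one carbon atom. That ring runs from C7 through N9, N3, N2 and N1 back to C7.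

The step drawn here, read from left to right, is an azide-tetrazole ring closure.

The new bond is N1-N2, which closes the ring. No bond breaks in the drawing. C7-N9, N1-C7 and N3-N2 join atoms that are bonded on both sides of the arrow, and in the calculation their bond orders change in this step. The charges are IAO charges and the bond orders are of Wiberg's kind, in the IAO basis.

The energy scale comes next. Unless something else is named, an energy here is an electronic energy at B3LYP-D3(BJ)/def2-SVP in the gas phase, and a barrier is counted from the minimum at the reactant end of the path. The atoms to look at are N1 and N2, the two ends of the bond that closes the ring. 3% into the stretch of the path in which the bonds change, the electronic energy at B3LYP-D3(BJ)/def2-SVP in the gas phase stands at 11.3 kcal/mol above the minimum at the reactant end of the path; N1-N2 is 2.48 Å long (bond order 0.12).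

In how many stages do the bonds change? Along the path the bonds change in one stage.

Where on the path does the transition state lie? The transition state lies at 33% of the stretch of the path in which the bonds change. Judged by how far the bond changes have come, the transition state is early.

How high is the barrier? The climb comes out as a barrier of 14.2 kcal/mol in electronic energy above the minimum at the reactant end of the path at B3LYP-D3(BJ)/def2-SVP in the gas phase. Beside it stands a barrier of 14.9 kcal/mol in electronic energy above the minimum at the reactant end of the path at ωB97M-V/def2-TZVP//B3LYP-D3(BJ)/def2-SVP in the gas phase.

At what point of the stretch is N1-N2 half changed? N1-N2 is half changed at 59% of the stretch of the path in which the bonds change.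

Back to N1 and N2, the ends of the new bond. 100% into the stretch of the path in which the bonds change, the electronic energy at B3LYP-D3(BJ)/def2-SVP in the gas phase stands at 6.1 kcal/mol below the minimum at the reactant end of the path; N1-N2 is 1.42 Å long (bond order 1.12).

The point at 100% of that stretch is not the path's end: its energy stands 5.5 kcal/mol above the minimum at the product end of the path. The step has a -11.6 kcal/mol reaction energy in electronic energy between the minima at the two ends of the path at B3LYP-D3(BJ)/def2-SVP in the gas phase.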